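I begin with the drawing: `O=[N+]([O-])[C@@H]1[C@@H](C2CC2)[C@@H:6]2[CH:4]=[N:8][C@H:1]1[N:2]=[N:7]2>>O=[N+]([O-])[C@@H]1[C@@H](C2CC2)[CH:6]=[CH:4][N:8]=[CH:1]1.[N:7]#[N:2]`. I read the left side atom by atom. C6 and C1 are the two bridgeheads of a bicycle, and three bridges of two atoms each join them. One bridge is C4 and N8, with a double bond between them. One is N7 and N2, also with a double bond. The third bridge is two ring carbons, each with one hydrogen. The carbon on C6 bears the cyclopropyl group. The carbon on C1 bears the nitro group. So the cyclopropyl group sits one atom away from C6, and the nitro group sits one atom away from C1. C4 is bonded to C6, N8 to C1, N7 to C6 and N2 to C1.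

As drawn, from left to right, this step is a retro-Diels-Alder loss of dinitrogen from the bicyclic adduct of an azine and an alkene.

Two bonds break: C6-N7 and N2-C1. N7 and N2 leave as `[N:7]#[N:2]`. The ring left behind is `O=[N+]([O-])[C@H]1[CH:1]=[N:8][CH:4]=[CH:6][C@@H]1C1CC1`, with six ring atoms. I compare the two sides. C6-C4 rises to a double bond. C1-N8 rises to a double bond. N8-C4 drops to a single bond. N7-N2 rises to a triple bond. The two carbons of the third bridge keep their groups. That is all the drawing gives me. It names the bonds and leaves open how they go and how high the way is. For that I need the path, and I fix my terms now.

Unless something else is named, an energy here is an electronic energy at B3LYP-D3(BJ)/def2-SVP in the gas phase, and a barrier is counted from the minimum at the reactant end of the path. The charges are IAO charges and the bond orders are of Wiberg's kind, in the IAO basis.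

I look at C6-N7 and N2-C1, the two breaking bonds. In the calculation, 2% of the way along the stretch of the path in which the bonds change the electronic energy at B3LYP-D3(BJ)/def2-SVP in the gas phase lies 1.6 kcal/mol above the minimum at the reactant end of the path; C6-N7 measures 1.58 Å (bond order 0.88), N2-C1 measures 1.58 Å (0.86).

Where does the transition state lie? 26% of the stretch of the path in which the bonds change lies before the transition state. The climb comes out as a barrier of 7.3 kcal/mol in electronic energy above the minimum at the reactant end of the path at B3LYP-D3(BJ)/def2-SVP in the gas phase. Beside it stands a barrier of 11.0 kcal/mol in electronic energy above the minimum at the reactant end of the path at ωB97M-V/def2-TZVP//B3LYP-D3(BJ)/def2-SVP in the gas phase.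

How far have the two breaking bonds got at the transition state? The two breaking bonds have made 38% of their change in bond order at the transition state, on average: by that measure (under 40% early, over 60% late) it is early; where it lies on the way, in per cent of the stretch, is another measure.

Do C6-N7 and N2-C1 change together, or one after the other? Along the path C6-N7 and N2-C1 change together. C6-N7 is half changed at 33% of the stretch of the path in which the bonds change, and N2-C1 is half changed at 34% of that stretch.

I turn back to C6-N7 and N2-C1 and read the same two distances. Now 98% of the way along the stretch of the path in which the bonds change the electronic energy at B3LYP-D3(BJ)/def2-SVP in the gas phase lies 21.3 kcal/mol below the minimum at the reactant end of the path; C6-N7 measures 2.57 Å (bond order 0.05), N2-C1 measures 2.49 Å (0.05). The point at 98% of that stretch is not the path's end: its energy stands 12.1 kcal/mol above the minimum at the product end of the path. The step carries a -33.4 kcal/mol reaction energy in electronic energy between the minima at the two ends of the path at B3LYP-D3(BJ)/def2-SVP in the gas phase.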